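In the step `C[C:1](C)([S@@+:3](c1cccc(Cl)c1)[CH2-:7])[CH3:6]>>Clc1cccc([S:3][CH3:7])c1.C[C:1](C)=[CH2:6]`, the positively charged sulfur S3 bears three groups: a chlorophenyl ring with its chlorine meta to sulfur, the methylene carbon C7 with the formal negative charge, and a tert-butyl group attached through C1. The formal charges stand on neighbouring atoms, and the reactant is neutral overall. C1 carries two unlabelled methyl groups and the methyl carbon C6, and H6 is one of the hydrogens on C6. As drawn, from left to right, this step is an alpha',beta elimination of a free sulfonium ylide over five centres, the ylide carbon taking the beta hydrogen, giving an alkene and a sulfide. The five reacting atoms are linked in the reactant as the chain C7, S3, C1, C6, H6. One bond forms and two break: H6-C7 forms, while H6-C6 and C1-S3 break. C6-C1 rises to a double bond. Two neutral molecules result. In the sulfide, H6-C7 is the new bond, C7 is a methyl carbon, and S3 bears that methyl group and the chlorophenyl ring. In the alkene, C1 bears two methyl groups and C6 is a methylene end. In this class one molecule passes through the saddle point; its barriers here are measured from the reactant at its lowest located minimum, at B3LYP-D3(BJ)/def2-SVP, gas phase, on that level's own geometries and harmonic frequencies. A barrier with zero-point energy is the electronic barrier plus the change in the energy that vibrations retain at absolute zero. The electronic barrier of this step, 9.5 kcal/mol, becomes 7.5 kcal/mol with zero-point energy: the correction amounts to -2.0 kcal/mol. 62 steps counted for the class: a median correction of -2.2 kcal/mol, four in five between -2.4 kcal/mol and -1.9 kcal/mol; this step's correction lies inside that range. Expect a further step's barrier with zero-point energy to be its electronic barrier less 2.2 kcal/mol, with a margin of 0.3 kcal/mol, as in at least four of five counted steps of the class. The rule's answer for this step is 7.3 kcal/mol, the calculated barrier 7.5 kcal/mol; they part by 0.2 kcal/mol: inside the margin. This step's electronic barrier is better taken from ωB97M-V/def2-TZVP, which on the same geometries gives 19.1 kcal/mol.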